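Start with the groups around the reacting atoms in `COC(=O)[C@H]1[C@H](c2ccco2)[C@H:7]2[CH:5]=[CH:1][C@@H:6]1[C:3](=O)[O:9]2`: C7 and C6 each carry one hydrogen, the ring carbon next to C7 bears a furan ring, and the ring carbon next to C6 bears a methyl ester. On the product side stand `O=[C:3]=[O:9]` and `COC(=O)[C@H]1[C@H](c2ccco2)[CH:7]=[CH:5][CH:1]=[CH:6]1`. As drawn, from left to right, this step is a retro-Diels-Alder loss of carbon dioxide from the bicyclic adduct of a 2-pyrone and an alkene.

The reactant is a bicycle with C7 and C6 as its two bridgeheads, joined by three bridges of two atoms each. One bridge is C5 and C1, a carbon-carbon double bond with one hydrogen on each carbon. The second is C3 and O9, a cyclic ester: C3 is a carbonyl carbon bonded to C6, and O9 is bonded to C7. The third is the pair of carbons that bear the ester and the furan. Any two bridges, with the bridgeheads, make a six-membered ring.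

Two bonds break, C6-C3 and C7-O9. No new bond links atoms that were apart in the reactant. C3 departs with O9 and its carbonyl oxygen as carbon dioxide, and O9-C3 rises to a double bond. The six carbons left behind make up the ring of a cyclohexadiene. C6-C1 rises to a double bond, and so does C5-C7, while C1-C5 drops to a single bond. The furan-bearing carbon now stands next to the double-bond carbon C7, and the ester-bearing carbon next to the double-bond carbon C6. C7 and C6 are drawn as stereocentres in the reactant and as double-bond carbons in the product.

Each reaction energy is taken between the separate, relaxed molecules of the two sides; the comparison is of electronic energies in the gas phase; one set of geometries, optimised at B3LYP-D3(BJ)/def2-SVP, serves both levels. This step's reaction energy is -8.7 kcal/mol at B3LYP/def2-SVP and -2.7 kcal/mol at B3LYP-D3(BJ)/def2-SVP, a shift of +6.0 kcal/mol. Within the class, over 384 counted steps, the shift has its median at +6.2 kcal/mol; +5.5 kcal/mol to +7.2 kcal/mol holds eight of ten; this step is among those counted and lies inside that span. With a further step of this class in hand, its reaction energy at B3LYP/def2-SVP plus 6.2 kcal/mol stands for the one at B3LYP-D3(BJ)/def2-SVP, give or take 1.0 kcal/mol, that span's farthest reach from its median; what the margin covers is the shift's spread among the counted steps, not the error of either level. Applied to this step, the rule turns -8.7 kcal/mol into -2.5 kcal/mol (plus 6.2 kcal/mol), where B3LYP-D3(BJ)/def2-SVP gives -2.7 kcal/mol; the difference, 0.2 kcal/mol, is inside the margin.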